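`C[B:7](C)[C@H:1]1[CH:8]=[CH:9][CH:4]=[C:6]1Br>>C[B:7](C)[C@@H:8]1[CH:1]=[C:6](Br)[CH:4]=[CH:9]1`

`C[B:7](C)[C@@H:1]1[CH:8]=[CH:9][CH:4]=[C:6]1C(F)F>>C[B:7](C)[C@H:8]1[CH:1]=[C:6](C(F)F)[CH:4]=[CH:9]1`

The pair shown is made of two reactions of a single class: from left to right as drawn, a [1,5]-sigmatropic shift of a boryl group around a cyclopentadiene ring each time.

The one change between the two structures is the group on C6: a bromine atom in the bromo member, a difluoromethyl group in the difluoromethyl member. The left-hand side of each reaction is a cyclopentadiene ring that runs C1, C8, C9, C4, C6 and back to C1. C1 is its saturated carbon, and it carries a hydrogen and the dimethylboryl group, attached through B7. The right-hand side is an isomer of the left-hand side, again a cyclopentadiene ring, with C8 as the saturated carbon that carries the boron. On the right-hand side, B7-C8 is a new bond, and B7-C1 is lost. Within the ring, C1-C6 rises to a double bond and C9-C4 rises to a double bond. C8-C9 drops to a single bond and C4-C6 drops to a single bond. The changed group therefore sits on an atom of two of these ring bonds. On the left-hand side, C6 is next to C1, the carbon that carries the boron. On the right-hand side, C1 stands between C6 and C8, the carbon that carries the boron.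

Both reaction energies are defined alike: the difference between the reactant and the product, each at its lowest located minimum, with the left-hand side subtracted; the level B3LYP-D3(BJ)/def2-SVP and electronic energy are common to the four reaction energies; the structures of reactants and products were optimised once, in the gas phase, and both media use them; which member has the lower, that is the more negative, reaction energy is said only for differences above 1.0 kcal/mol. The bromo member's reaction energy in the gas phase amounts to 1.3 kcal/mol, the difluoromethyl member's to 3.0 kcal/mol; the difference comes to 1.7 kcal/mol, and the lower value belongs to the bromo member. The reaction energies in a conductor-like polarizable continuum model of toluene are 1.2 kcal/mol (the bromo member) and 2.9 kcal/mol (the difluoromethyl member), so that the bromo member lies 1.7 kcal/mol lower. The difference, the difluoromethyl member's reaction energy less the bromo member's, is itself a reaction energy: that of a formal exchange, the difluoromethyl member's reaction run forwards and the bromo member's run backwards. The shifts from the gas phase to the conductor-like model of toluene are -0.1 kcal/mol (the bromo member) and -0.1 kcal/mol (the difluoromethyl member); the difference is +1.7 kcal/mol both times: unchanged to the tenth. In this class, where 65 pairs of 50 reactions are counted, the median shift of a reaction energy is 0.1 kcal/mol in size, the median change of a difference 0.2 kcal/mol; eight in ten differences change by 0.4 kcal/mol or less; for the 47 pairs that can be ranked in the gas phase, the ranking in the conductor-like model of toluene is the same in 46, reversed in none and too close to call in 1; that count includes this pair. If a further pair from the class is to be judged, estimate the difference in the conductor-like model of toluene by the one in the gas phase; eight times out of ten the two lie within 0.4 kcal/mol; the lower member stays the lower in 46 of 47 pairs that can be ranked; for a single reaction energy the median shift, 0.1 kcal/mol, is not above the 0.2 kcal/mol by which a difference changes; the 0.4 kcal/mol reflects how the differences scatter, not how accurate the continuum model is. The rule holds exactly here: the difference is the same to the tenth at both settings; the bromo member stays the lower member, in the gas phase and in the conductor-like model of toluene.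

How often such an estimate holds was counted on some computed cases of the class; for further cases it may hold less often.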